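The reactant `C[C@@:6]1([CH:4]=O)[CH2:8][NH:9]1` is a three-membered ring of one nitrogen and two carbons. The ring carbon C6 carries four substituents: a methyl group, the aldehyde carbon C4, the ring methylene C8 and the ring nitrogen N9. The aldehyde carbon holds the hydrogen H4 and a doubly bonded oxygen. The products are `C[CH:6]=[C:4]=O` and `[CH2:8]=[NH:9]`. Reading one side against the other gives the list of changes. C6-C8 breaks and C6-N9 breaks, which frees the two remaining ring atoms as a fragment of their own. C4-H4 breaks and C6-H4 forms, so the aldehyde hydrogen moves to the neighbouring carbon. C6-C4 rises to a double bond, and C8-N9 rises to a double bond. The whole reaction, with labels, is `C[C@:6]1([CH:4]=O)[NH:9][CH2:8]1>>C[CH:6]=[C:4]=O.[NH:9]=[CH2:8]`.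

From the structures alone, the forecaster reasoned that the lone pair on nitrogen could push toward the new double bond of the departing fragment, so that C6-N9 should stretch at the outset. The forecaster argued that H4 would have a reason to migrate only once C6 had been left short of electrons by the ring cleavage, so that C4-H4 should change later than C6-N9. The forecaster thought ring opening and hydrogen shift to be different in character, and it expected an uneven path in two stages, with the hydrogen transfer completed on the descent. The transition state was expected to be central, with the ring bonds largely broken and H4 still on C4. The forecaster judged that relief of the small ring would offset part of the cost of three cleavages, and its barrier was guessed accordingly.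

Two conventions are needed for following the path: what follows is electronic energy at B3LYP-D3(BJ)/def2-SVP in the gas phase wherever nothing else is named, with each barrier counted from the minimum at the reactant end of the path, and the bond orders are of Wiberg's kind, in the IAO basis and the charges are IAO charges. The place to look near the reactant end is the ring, at the two bonds that hold C6 to C8 and N9, with the aldehyde hydrogen as the point of reference. In the calculation, 24% into the stretch of the path in which the bonds change, the electronic energy at B3LYP-D3(BJ)/def2-SVP in the gas phase stands at 55.2 kcal/mol above the minimum at the reactant end of the path; C6-H4 is 2.11 Å long (bond order 0.01), C4-H4 is 1.13 Å long (0.87), C6-C8 is 1.93 Å long (0.63), C6-N9 is 2.10 Å long (0.57).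

The next thing to look at is H4 and its distances to its two carbon neighbours, at the top of the profile. There, 64% into that stretch the energy stands at 73.1 kcal/mol; C6-H4 is 1.79 Å long (bond order 0.16), C4-H4 is 1.17 Å long (0.70), C6-C8 is 2.51 Å long (0.11), C6-N9 is 2.56 Å long (0.10). This point is the saddle: the transition state comes at 64% of the stretch of the path in which the bonds change. For the two ring bonds at that geometry, C6-N9 and C6-C8 are about equally far along at the transition state. For the two bonds to H4, C4-H4 and C6-H4 are about equally far along at the transition state. Set against each other, at the transition state, C6-N9 is further along than C4-H4.

How the changes are spread over the path is seen from the midpoint of each bond's change. On the ring side, C6-N9 reaches half of its change at 30% of the stretch of the path in which the bonds change, and C6-C8 reaches half of its change at 34% of that stretch. On the hydrogen side, C4-H4 reaches half of its change at 78% of that stretch, and C6-H4 reaches half of its change at 81% of that stretch. As to the sequence, the blind forecast that C6-N9 would change before C4-H4 along the path holds: along the path C4-H4 lags behind C6-N9. The forecast that the path would run in two stages does not hold: the path has a single stage. On the location of the saddle, the forecast that the transition state would be central holds: judged by how far the bond changes have come, the transition state is central.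

What remains is the height of the profile. The optimised path has a barrier in electronic energy above the minimum at the reactant end of the path at B3LYP-D3(BJ)/def2-SVP in the gas phase that comes to 73.1 kcal/mol. Single points on the same geometries yield a barrier in electronic energy above the minimum at the reactant end of the path at ωB97M-V/def2-TZVP//B3LYP-D3(BJ)/def2-SVP in the gas phase that comes to 76.3 kcal/mol. For the height itself, the blind forecast of 60.0 kcal/mol for the barrier in electronic energy above the minimum at the reactant end of the path at B3LYP-D3(BJ)/def2-SVP in the gas phase was 13.1 kcal/mol too low.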